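What sits on and around the reacting atoms? The reactant is `C[C:9](C(O)[C:1](N)=[O:3])([OH:4])[CH3:5]`. C9 is a saturated carbon that carries two methyl groups, one of them C5, and the hydroxyl group O4-H4. C1 is the carbon of the primary amide group, double-bonded to O3 and bonded to the amino nitrogen. Between C9 and C1 stands one carbon with a hydroxyl group of its own, which takes no part.

Which bonds have to change? The product is `C[C:9](C(O)[C:1](N)([OH:3])[CH3:5])=[O:4]`. C5-C9 breaks and C5-C1 forms, so the methyl group changes its carbon partner. O4-H4 breaks and O3-H4 forms, so the hydrogen changes its oxygen partner. C9-O4 rises to a double bond and C1-O3 drops to a single bond. The reacting atoms C9, C5, C1, O3, H4 and O4 form a ring of six at the saddle point.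

What would one expect from the drawing alone? The forecaster reasoned that loss of H4 from O4 lets C9 build its carbonyl group and expel C5 with an electron pair. It reasoned that putting H4 on O3 makes C1 ready to accept that carbon. The forecaster thought that moving a light hydrogen between two oxygens is easy and that this transfer unlocks the carbon shift. O4-H4 was therefore expected to be further along than C5-C1, stretched beyond the middle of its change. The new carbon-carbon bond was expected to be still long.

How long are the four bonds at the saddle point? The calculation gives C5-C1 at 2.28 Å and O3-H4 at 1.03 Å and C5-C9 at 2.24 Å and O4-H4 at 1.57 Å at the transition state. For the new carbon-carbon bond, the forecast of 2.15 Å for C5-C1 came out 0.13 Å too short, which counts as a hit. For the hydroxyl bond that breaks, the forecast of 1.25 Å for O4-H4 came out 0.32 Å too short.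

How far has each bond come? Here by bond order is meant the Wiberg bond order in the IAO basis, by charge the IAO charge, at B3LYP-D3(BJ)/def2-SVP on the data set's geometries. For the hydrogen, O4-H4 has made 82% of its change in bond order at the transition state, and O3-H4 has made 81% of its change in bond order. For the methyl group, C5-C9 has made 65% of its change in bond order, and C5-C1 has made 32% of its change in bond order. On which of the two bonds in question is further along: the blind forecast that O4-H4 would be further along than C5-C1 at the transition state holds: at the transition state, C5-C1 is less advanced than O4-H4.

How is the methyl carbon held between its two partners? The calculation gives a bond order of 0.35 for C5-C9 at the transition state and a bond order of 0.32 for C5-C1. It also gives a charge of -0.61 e on C5, beside a charge of 0.34 e on C9 and a charge of 0.43 e on C1.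

Which side does the saddle point look like? By the bond orders, on average the four forming and breaking bonds stand at 65% of their change in bond order, and the transition state is late.

What did the forecaster think about the height of the barrier? The forecaster judged that a shift of a saturated methyl group between two carbons set apart is costly in itself. It reasoned that the migrating carbon has to bind to both at once with poor overlap. The forecaster held that an amide carbonyl group is a reluctant acceptor. It thought that the hydrogen transfer and the amino group would compensate only in part.

How high is the barrier? For the energies, what follows is electronic energy at B3LYP-D3/TZVP in the gas phase wherever nothing else is named, with each barrier counted from the reactant as the data set optimised it on its own. The energies are the RGD1 data set's own, at B3LYP-D3/TZVP; the set assigned the saddle point to this reaction with a trained classifier and reports no path followed from it at a DFT level; bond orders and charges are ours, at B3LYP-D3(BJ)/def2-SVP on the data set's geometries. The calculation gives a barrier of 74.5 kcal/mol in electronic energy at B3LYP-D3/TZVP in the gas phase (above the reactant as the data set optimised it on its own). On that number, the blind forecast of 58.0 kcal/mol for the barrier in electronic energy at B3LYP-D3/TZVP in the gas phase (above the reactant as the data set optimised it on its own) came out 16.5 kcal/mol too low.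

How do the two sides compare? The calculation gives a reaction energy of 15.6 kcal/mol in electronic energy at B3LYP-D3/TZVP in the gas phase (between the molecules of the two sides, each as the data set optimised it on its own). For the way back it gives a 58.9 kcal/mol reverse barrier in electronic energy at B3LYP-D3/TZVP in the gas phase (above the product as the data set optimised it on its own).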